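Which bonds have to be made and broken in `Fc1ccccc1C[C:6]#[CH:7].C1CO[BH:4]O1>>Fc1ccccc1C[C:6](=[CH2:7])[B:4]1OCCO1`? C6-B4 forms, C7-H4 forms, and B4-H4 breaks. On the left, B4 is an atom of a five-membered ring, bonded to two oxygen atoms and to H4. C6 and C7 are the two carbons of the triple bond: C6 bears the methylene group that links it to the fluorine-bearing benzene ring, and C7 is the terminal carbon. On the right, B4 is bonded to C6, the former H4 is bonded to C7, and the two carbons are joined by a double bond.

The step drawn here, read from left to right, is a hydroboration of an alkyne by a free monomeric borane, boron and hydrogen adding to one side over four centres.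

At which level was this path found? The saddle point and the minima on both sides were optimised at B3LYP-D3(BJ)/def2-SVP, and every other level in this account is a single point on those structures. The setting, unless another is named: electronic energy, B3LYP-D3(BJ)/def2-SVP, the gas phase, with a barrier measured from the complex of the two partners.

What does going from that level to each of the others do to the barrier? Begin with the level that changes the basis set alone: in electronic energy in the gas phase, the change from B3LYP-D3(BJ)/def2-SVP to B3LYP-D3(BJ)/def2-TZVP//B3LYP-D3(BJ)/def2-SVP raises the barrier, counted from the complex of the two partners, by 4.5 kcal/mol. A different functional enters next, and in electronic energy in the gas phase, the change from B3LYP-D3(BJ)/def2-SVP to M06-2X/6-311+G(d,p)//B3LYP-D3(BJ)/def2-SVP raises the barrier, counted from the complex of the two partners, by 2.5 kcal/mol. The basis set then changes once more, and in electronic energy in the gas phase, the change from B3LYP-D3(BJ)/def2-SVP to M06-2X/6-31G(d)//B3LYP-D3(BJ)/def2-SVP moves the barrier, counted from the complex of the two partners, by 0.7 kcal/mol: the two values count as about the same. Two further levels remain, each with its own functional and basis set. For the one, in electronic energy in the gas phase, the change from B3LYP-D3(BJ)/def2-SVP to ωB97M-V/def2-TZVP//B3LYP-D3(BJ)/def2-SVP raises the barrier, counted from the complex of the two partners, by 1.9 kcal/mol. For the other, in electronic energy in the gas phase, the change from B3LYP-D3(BJ)/def2-SVP to ωB97X-D/def2-SVP//B3LYP-D3(BJ)/def2-SVP lowers the barrier, counted from the complex of the two partners, by 1.9 kcal/mol.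

How high is the barrier itself at each level? In the calculation, taking the levels in the order just used, keeping the structures of the saddle point and of the minima on both sides as B3LYP-D3(BJ)/def2-SVP gave them, the barrier in electronic energy above the complex of the two partners in the gas phase is 38.9 kcal/mol at B3LYP-D3(BJ)/def2-SVP, 43.4 kcal/mol at B3LYP-D3(BJ)/def2-TZVP, 41.4 kcal/mol at M06-2X/6-311+G(d,p), 39.6 kcal/mol at M06-2X/6-31G(d), 40.8 kcal/mol at ωB97M-V/def2-TZVP and 37.0 kcal/mol at ωB97X-D/def2-SVP.

What of the energy between the two ends of the path? The calculation starts from a reaction energy of -43.8 kcal/mol between the minima at the two ends of the path, in electronic energy at B3LYP-D3(BJ)/def2-SVP in the gas phase. Beside it stands a reaction energy of -41.3 kcal/mol between the minima at the two ends of the path, in electronic energy at B3LYP-D3(BJ)/def2-TZVP//B3LYP-D3(BJ)/def2-SVP in the gas phase. The next pair of levels brings a reaction energy of -40.4 kcal/mol between the minima at the two ends of the path, in electronic energy at M06-2X/6-311+G(d,p)//B3LYP-D3(BJ)/def2-SVP in the gas phase and a reaction energy of -42.6 kcal/mol between the minima at the two ends of the path, in electronic energy at M06-2X/6-31G(d)//B3LYP-D3(BJ)/def2-SVP in the gas phase. The remaining pair brings a reaction energy of -42.3 kcal/mol between the minima at the two ends of the path, in electronic energy at ωB97M-V/def2-TZVP//B3LYP-D3(BJ)/def2-SVP in the gas phase and a reaction energy of -45.4 kcal/mol between the minima at the two ends of the path, in electronic energy at ωB97X-D/def2-SVP//B3LYP-D3(BJ)/def2-SVP in the gas phase.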